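`CS[CH:4]=[C:6]=O.CS[CH:1]=[C:7]=O`

Two bonds have to be made: C4-C7 forms between the two molecules, and C6-C1 forms between them as well. C4-C6 drops to a single bond, and C1-C7 drops to a single bond.

The molecules that carry these atoms are `CS[CH:4]=[C:6]=O` and `CS[CH:1]=[C:7]=O`, one compound drawn twice and labelled apart. Each is a chain of two carbons and an oxygen joined by cumulated double bonds, with the oxygen at one end. In the molecule labelled with C4 and C6, C4 carries one hydrogen and a methylthio group, attached through sulfur, and C6 carries the oxygen. In the other molecule, C1 carries one hydrogen and a methylthio group, and C7 carries the oxygen. The reacting carbons bear no other substituents. Each new bond joins a sulfur-bearing carbon of one molecule to an oxygen-bearing carbon of the other.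

The product is `CS[C@H:4]1[C:6](=O)[C@H:1](SC)[C:7]1=O`. Its ring is made of four carbon atoms, and nothing leaves: every atom of both molecules is still present. C4 and C6 come from one molecule, C1 and C7 from the other. Round the ring the sequence is C4, C6, C1, C7, and the sulfur-bearing and oxygen-bearing carbons alternate. C6 and C7 are now ketone carbons, each keeping its carbon-oxygen double bond from the reactant and each bonded to both C4 and C1. The methylthio groups end up one on C4 and one on C1, with each sulfur outside the ring and still bonded to its methyl group. C4 and C1 also keep their hydrogens, and the drawn structure specifies a configuration at both of these carbons.

For this reaction's class there is a card, counted over 40 reactions that we computed ourselves; as drawn, each is a [2+2] cycloaddition of two ketenes to a cyclobutane-1,3-dione, and each has a path that joins its two ends; all of them pair two ketenes with at most one group each. The level is ωB97M-V/def2-TZVP//B3LYP-D3(BJ)/def2-SVP in the gas phase, the energies are electronic, and a barrier counts from the separated molecules. The card's barriers have a median of 16.1 kcal/mol; eight of ten lie between 8.6 kcal/mol and 20.6 kcal/mol. With each member left out in turn, the median of the others misses its barrier by 4.3 kcal/mol on the mean and comes within two kcal/mol for 25% of them. This reaction's own estimate, made without it, is 15.8 kcal/mol. The barrier from the calculation itself is 19.4 kcal/mol. Against the card's middle eight tenths this barrier lies inside the span. The estimate is 3.6 kcal/mol too low; this miss is smaller than the card's mean error, 4.3 kcal/mol. At the saddle point, C4-C7 measures 1.70 Å to 1.91 Å in eight of ten of the card's reactions, 1.75 Å by the card's estimate and 1.80 Å in the calculation; C6-C1 measures 2.57 Å to 2.84 Å in eight of ten of the card's reactions, 2.70 Å by the card's estimate and 2.73 Å in the calculation. Judged by how far the bond changes have come, the transition state is early.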